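What sits on the reacting atoms of `COC(=O)[C@H:9]([CH3:5])[N+:1](C)(C)[O-:2]`? C9 carries a methyl ester group, one hydrogen, the methyl carbon C5 and the nitrogen N1, and it is drawn as a stereocentre. C5 carries three hydrogens, one of them named H5. N1 carries two methyl groups and the oxygen O2 as well as C9. N1 bears a formal positive charge and O2 a formal negative charge, and the molecule is neutral overall.

The whole reaction is `COC(=O)[C@H:9]([CH3:5])[N+:1](C)(C)[O-:2]>>COC(=O)[CH:9]=[CH2:5].C[N:1](C)[OH:2]`.

As drawn, from left to right, this step is a Cope elimination.

Which bonds change? H5-C5 breaks and H5-O2 forms, and H5 passes from carbon to oxygen. C9-N1 breaks in the same step, and the nitrogen with its oxygen leaves C9.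

What is new in the products? C5-C9 rises to a double bond in `[CH2:5]=[CH:9]C(=O)OC`, where C5 is a methylene end with two hydrogens and C9 bears one hydrogen beside the ester group. In `C[N:1](C)[OH:2]` the formal charges are gone, and O2 bears the former H5.

Gas phase, electronic energies, barriers from the reactant at its lowest located minimum; the geometries come from B3LYP-D3(BJ)/def2-SVP.

+0.1 kcal/mol: by so much this step's barrier moves from B3LYP/def2-SVP, 12.7 kcal/mol, to B3LYP-D3(BJ)/def2-SVP, 12.8 kcal/mol.

The moves of 81 steps computed alike in its class have the median +0.7 kcal/mol; eight of ten are found in the span from -0.2 kcal/mol to +1.6 kcal/mol: this step lies inside that span.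

The allowance is larger than the size of the class's median move, +0.7 kcal/mol, and carries more weight; what carries over to a next step computed alike is the barrier at B3LYP/def2-SVP plus the class's median, with an allowance of 0.9 kcal/mol, as an estimate of the barrier at B3LYP-D3(BJ)/def2-SVP: for eight of ten or more of the counted steps the allowance was enough.

With nothing added this step's barriers at B3LYP/def2-SVP and at B3LYP-D3(BJ)/def2-SVP lie 0.1 kcal/mol apart; the sum comes to 13.4 kcal/mol with the median, 0.6 kcal/mol away: within the allowance; for this one step adding the median widens the miss.

This step belongs to the 81 steps counted. This step's barrier is better taken from ωB97M-V/def2-TZVP, which on the same geometries gives 24.7 kcal/mol.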